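`C[SiH:9](C)[O:7]/[C:1](C(F)(F)F)=[CH:4]\[C:6](c1ccoc1)=[O:5]>>C[SiH:9](C)[O:5]/[C:6](c1ccoc1)=[CH:4]\[C:1](C(F)(F)F)=[O:7]`

`C[SiH:9](C)[O:7]/[C:1](C(F)(F)F)=[CH:4]\[C:6](C(F)F)=[O:5]>>C[SiH:9](C)[O:5]/[C:6](C(F)F)=[CH:4]\[C:1](C(F)(F)F)=[O:7]`

As drawn, from left to right, either reaction is a 1,5-shift of a silyl group between the two oxygens of a silyl enol ether of a 1,3-dicarbonyl compound.

The single change between the two structures is the group on C6: the 3-furyl member carries a 3-furyl group there, and the difluoromethyl member carries a difluoromethyl group. The 3-furyl group is a five-membered ring of four carbons and one oxygen. The difluoromethyl group is one carbon bearing two fluorines and one hydrogen. Everything else in the two reactants is the same. Each is a silyl enol ether whose silicon, Si9, bears two methyl groups and one hydrogen and is bonded to O7. O7 is bonded to C1, which carries a trifluoromethyl group and is double-bonded to C4. C4 bears one hydrogen and is joined to the carbonyl carbon C6, whose oxygen is O5.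

In both reactions O5-Si9 forms and O7-Si9 breaks. Along the chain, C6-C4 rises to a double bond, C1-O7 rises to a double bond, O5-C6 drops to a single bond and C4-C1 drops to a single bond. The changed group therefore stands directly on C6, an atom that exchanges its double bond to O5 for one to C4, and one atom away from O5, the oxygen that receives Si9. Each product is a silyl enol ether in which Si9 is bonded to O5 and C6 is the enol carbon bearing the 3-furyl or difluoromethyl group, while C1 is a ketone carbon bearing O7 and the trifluoromethyl group.

No structure is optimised anew for the other kind of energy: geometries and harmonic frequencies are those of B3LYP-D3(BJ)/def2-SVP; both members' barriers are counted from the reactant at its lowest located minimum; a gap is called only where it is larger than 1.0 kcal/mol; every barrier below is computed at B3LYP-D3(BJ)/def2-SVP in the gas phase; 298.15 K and 1 atm, ideal gas, are the conditions of the free energies.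

The barriers in electronic energy are 8.4 kcal/mol for the 3-furyl member and 11.0 kcal/mol for the difluoromethyl member, a gap of 2.6 kcal/mol with the 3-furyl member as the lower.

In free energy one finds a barrier of 9.9 kcal/mol for the 3-furyl member and of 12.4 kcal/mol for the difluoromethyl member, a gap of 2.5 kcal/mol with the 3-furyl member as the lower.

With the change of the kind of energy the 3-furyl member's barrier moves by +1.5 kcal/mol and the difluoromethyl member's by +1.4 kcal/mol; the gap between the two, counted as the difluoromethyl member's barrier less the 3-furyl member's, changes from +2.6 kcal/mol to +2.5 kcal/mol, by 0.1 kcal/mol.

With 42 pairs of 51 reactions of this class counted, the median size of a barrier's move is 1.2 kcal/mol, that of a gap's move 0.4 kcal/mol; 0.6 kcal/mol or less is the move of eight gaps in ten; counted over the 16 pairs whose gap is called in electronic energy: the same order in free energy in 13, the other order in none, too close to call in 3; this pair is one of those counted.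

If a further pair of this class is in question, the estimate of the gap in free energy is the gap in electronic energy, to within 0.6 kcal/mol in eight cases of ten; against a gap's 0.4 kcal/mol, a barrier's own median move is 1.2 kcal/mol: twice as much or more; these numbers are on the change of the kind of energy alone, not on how true the harmonic treatment is.

This pair's own move of the gap, 0.1 kcal/mol, lies within the 0.6 kcal/mol that covers eight cases of ten; and the order stands: the lower barrier is the 3-furyl member's in electronic energy and in free energy.

How often such an estimate holds was counted on some computed cases of the class; for further cases it may hold less often.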